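Look at what the forecaster had in front of it: the drawn structures, the list of bonds that change, the level, the medium and the question. It had no number from the calculation. You get the same view: `[H]/N=[C:5]1/[CH2:3][CH:4]1[CH:6]=C>>C=[CH:6][C:5](=N)[CH:4]=[CH2:3]`.

Read the reactant with me. C3, C4 and C5 form a three-membered ring. C5 carries the imine, and C4 carries the vinyl group through C6. What has to change? C5-C6 forms, C5-C3 breaks and C4-C6 breaks, so one bond forms and two break in the same step. C4-C3 rises to a double bond, and C3 ends as the terminal methylene on C4. The product is an open chain, with the imine carbon C5 flanked by two vinyl groups.

What can you reason from that alone? The forecaster pictured the vinyl group swinging from C4 to C5 as the ring opened. The forecaster reasoned that several partly broken bonds would push the barrier up and that the transition state would carry diradical character. It thought the opening of the ring and the extended conjugation of the product would pull the barrier back down. The imine nitrogen should help as well by accepting spin or charge at C5 during the loosening of C5-C3. At the transition state both breaking bonds should be stretched and still unsevered. C4-C6 would have to loosen for the vinyl group to swing over. C5-C3 should stretch slightly further, with the ring opening to help. The forecaster concluded that the energy released and the several bonds changing at once would balance, and that the transition state would be central.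

Now for the energies: the level is M06-2X/def2-TZVP//B3LYP-D3(BJ)/def2-SVP in the gas phase and the energies are given in electronic energy, unless something else is named; a barrier is counted from the minimum at the reactant end of the path. How high is the climb? The calculation gives a barrier of 86.8 kcal/mol in electronic energy above the minimum at the reactant end of the path at M06-2X/def2-TZVP//B3LYP-D3(BJ)/def2-SVP in the gas phase. The blind forecast of 45.0 kcal/mol for the barrier in electronic energy above the minimum at the reactant end of the path at M06-2X/def2-TZVP//B3LYP-D3(BJ)/def2-SVP in the gas phase came out 41.8 kcal/mol too low. And the step as a whole? It comes with a -15.3 kcal/mol reaction energy in electronic energy between the minima at the two ends of the path at M06-2X/def2-TZVP//B3LYP-D3(BJ)/def2-SVP in the gas phase.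

Next, the geometry of the saddle point, which has a single imaginary frequency of 713i cm-1. Take the ring bond. The optimised structures have C5-C3 measuring 1.46 Å at the reactant end of the path and C5-C3 measuring 1.58 Å at the transition state. The forecast of 2.10 Å for C5-C3 came out 0.52 Å too long. Now the bond from C4 to the vinyl carbon, where the same two points of the path show C4-C6 measuring 1.48 Å at the reactant end of the path and C4-C6 measuring 1.98 Å at the transition state. The forecast of 1.95 Å for C4-C6 came out 0.03 Å too short, which counts as a hit. Put the two side by side: C4-C6 at the transition state, 1.98 Å, is longer than C5-C3, 1.58 Å. The new bond shows C5-C6 measuring 1.61 Å at the transition state, and the open chain has C5-C6 measuring 1.49 Å at the product end of the path. What moves in the imaginary mode? Of the stretching of the three forming and breaking bonds in the imaginary mode, C4-C6 makes up 66%.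

Lengths are one measure, and bond orders are another: bond orders are Wiberg bond orders in the IAO basis and charges are IAO charges, at B3LYP-D3(BJ)/def2-SVP. The transition state has a bond order of 0.72 for C5-C6 at the transition state, a bond order of 0.80 for C5-C3 and a bond order of 0.37 for C4-C6. Beside them stands a bond order of 1.11 for C4-C3. How far has each bond come? C5-C6 stands at 69% of its change in bond order. C5-C3 stands at 21% of its change in bond order. C4-C6 stands at 65% of its change in bond order. On the sequence, along the path C4-C6 changes before C5-C3, and along the path C5-C3 lags behind C5-C6. The timing of the three changes comes out as a synchronicity of 0.70 at the transition state, and the path runs in one stage. The three forming and breaking bonds have made 52% of their change in bond order on average at the transition state. So what kind of transition state do you have here? The blind forecast that the transition state would be central holds: this is a central transition state.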